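The forecaster could see the two drawn ends of the step and the list of bonds that change. It could see the starting alcohol `C=C(C#N)C(C)(C)CO`, the nitrile `CC(C)=C(C)C#N` and the small carbonyl fragment `C=O`. It could not see a single energy, distance or bond order from the calculation.

What do the structures alone say? In `C[C:4](C)([C:1](C#N)=[CH2:2])[CH2:5][OH:8]` the hydroxyl hydrogen H8 sits on O8, O8 is bonded to C5, and C5 hangs on the quaternary carbon C4, which also bears two methyl groups. C4 is joined to C1, and C1 carries the cyano group and the methylene end C2. Going from H8 through O8, C5, C4 and C1 to C2 counts six atoms, so a ring of six reacting atoms can close the loop. C2-H8 forms, O8-H8 breaks and C4-C5 breaks. C4-C1 rises to a double bond, C5-O8 rises to a double bond, and C1-C2 drops to a single bond.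

How high should the barrier be? The forecaster reasoned that the step would be a neutral cyclic reshuffling with no charged intermediate. It reasoned that the two methyl groups on C4 would stabilise whatever character develops there. The forecaster thought that the cyano group would make C2 ready to take up the hydrogen, but was probably mistaken, since that group makes C2 electron-poor and a hydroxyl hydrogen is proton-like. It expected these groups to bring the barrier down somewhat, but it expected the cost of cleaving a carbon-carbon single bond to keep it in the range of thermal fragmentations of this kind.

Where should the atoms stand at the top? The forecaster pictured the hydrogen roughly midway between oxygen and carbon. It expected C4-C5 to be stretched beyond a normal single bond yet still some way from severed. The forecaster concluded that making and breaking would both be about midway, so it judged that the transition state would be central.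

Now the geometry from the calculation. The starting minimum has an O8-H8 distance of 0.97 Å at the reactant end of the path and a C4-C5 distance of 1.55 Å. The saddle point shows 1.35 Å for C2-H8 and 1.27 Å for O8-H8 and 2.03 Å for C4-C5 at the transition state, and it carries a single imaginary frequency of 1431i cm-1. Within that mode, O8-H8 makes up 51% of the stretching of the three forming and breaking bonds in the imaginary mode, and C2-H8 makes up 48% of the stretching of the three forming and breaking bonds in the imaginary mode.

How far has each bond gone? For the vocabulary, the charges are IAO charges and the bond orders are of Wiberg's kind, in the IAO basis, at B3LYP-D3(BJ)/def2-SVP. The calculation gives C2-H8 with a bond order of 0.46 at the transition state, O8-H8 with a bond order of 0.41 and C4-C5 with a bond order of 0.47. In terms of progress, on average the three forming and breaking bonds stand at 51% of their change in bond order, and the calculation assigns a synchronicity of 0.97 at the transition state. As for the hydrogen's two bonds, at the transition state, O8-H8 and C2-H8 are about equally far along. For the path as a whole, along the path the bonds change in one stage.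

What happens to the charge on the moving hydrogen? The calculation gives H8 with a charge of 0.34 e at the reactant end of the path and H8 with a charge of 0.25 e at the transition state. The carbon that receives it goes from C2 with a charge of -0.26 e at the reactant end of the path to C2 with a charge of -0.39 e at the transition state.

How high is the climb? As a convention, what follows is electronic energy at ωB97M-V/def2-TZVP on geometries from B3LYP-D3(BJ)/def2-SVP in the gas phase wherever nothing else is named, with each barrier counted from the minimum at the reactant end of the path. The calculation gives a 44.6 kcal/mol barrier in electronic energy above the minimum at the reactant end of the path at ωB97M-V/def2-TZVP//B3LYP-D3(BJ)/def2-SVP in the gas phase. Across the step it gives a reaction energy of 11.6 kcal/mol in electronic energy between the minima at the two ends of the path at ωB97M-V/def2-TZVP//B3LYP-D3(BJ)/def2-SVP in the gas phase.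

The verdicts come item by item. On the barrier: the blind forecast of 42.0 kcal/mol for the barrier in electronic energy above the minimum at the reactant end of the path at ωB97M-V/def2-TZVP//B3LYP-D3(BJ)/def2-SVP in the gas phase came out 2.6 kcal/mol too low. On the new bond to hydrogen: the blind forecast of 1.45 Å for C2-H8 at the transition state came out 0.10 Å too long, which counts as a hit. On the cleaving carbon-carbon bond: the forecast of 2.15 Å for C4-C5 came out 0.12 Å too long, which counts as a hit. On the position of the saddle point: the blind forecast that the transition state would be central holds: this is a central transition state.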